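I begin with what the forecaster had. It had the drawn structures, the bonds that change, the level and the medium. It had no number from any calculation. I write down the same drawing: `[N-:2]=[N+:8]=[O:7].C/[CH:6]=[CH:4]\CC#N>>C[C@@H:6]1[N:2]=[N:8][O:7][C@@H:4]1CC#N`. The step drawn here, read from left to right, is a 1,3-dipolar cycloaddition of nitrous oxide to an alkene. Partner A is `[N-:2]=[N+:8]=[O:7]`, which bears N2, O7 and N8, and partner B is `C/[CH:6]=[CH:4]\CC#N`, which bears C4 and C6.

Now I read the drawing. Partner A is a chain of three atoms, with N8 in the middle. N2 is one end and O7 is the other. Partner B holds a double bond between C4 and C6. C6 carries the methyl group. C4 carries the cyanomethyl group. Two new bonds must form: O7-C4 and N2-C6. O7-N8 drops to a single bond. C4-C6 drops to a single bond. The product has a ring of five atoms, running through C6, N2, N8, O7 and C4.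

What can be reasoned from that alone? The forecaster reasoned that partner A is an exceptionally reluctant dipole. It reasoned that bending partner A into the shape of the transition state should cost a great deal. It thought the frontier orbitals of the two partners would sit far apart. The forecaster judged that the alkene would offer little help. It expected the barrier to grow further once two separate molecules lost their freedom of motion. The forecaster reasoned that N2 should carry the larger orbital coefficient. It thought the methyl group would make C6 the better partner. It expected the N2-C6 distance to be the shorter one and the O7-C4 distance to be the longer one. The forecaster concluded that the transition state should have substantial bond formation and should stop short of the product. It expected a central transition state.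

Now the calculation. Energies are given in free energy (harmonic, 1 atm) at ωB97X-D/def2-TZVP//B3LYP-D3(BJ)/def2-SVP in the gas phase and a barrier is counted from the separated molecules, unless something else is named. The path runs in one stage.

What does each partner pay at the saddle point? The electronic distortion energy of partner A at B3LYP-D3(BJ)/def2-SVP in the gas phase, 35.0 kcal/mol, is larger than that of partner B, 9.0 kcal/mol. Set against this stands an electronic interaction energy of -20.8 kcal/mol between the two distorted partners at the transition state at B3LYP-D3(BJ)/def2-SVP in the gas phase. And the orbitals? The gap from the HOMO of partner A to the LUMO of partner B at B3LYP-D3(BJ)/def2-SVP, 9.2 eV, is larger than the gap from the HOMO of partner B to the LUMO of partner A at B3LYP-D3(BJ)/def2-SVP, 6.9 eV.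

I start the climb with a barrier that comes to 23.3 kcal/mol above the separated molecules, in electronic energy at B3LYP-D3(BJ)/def2-SVP in the gas phase. Free energy comes next, across the methods. On the geometries optimised at B3LYP-D3(BJ)/def2-SVP, the saddle point's and those of the minima on both sides, the barrier in free energy (harmonic, 1 atm) above the separated molecules in the gas phase comes to 35.7 kcal/mol at B3LYP-D3(BJ)/def2-SVP, 43.7 kcal/mol at M06-2X/def2-TZVP, 38.8 kcal/mol at PBE0-D3(BJ)/def2-TZVP, 40.6 kcal/mol at ωB97X-D/6-311+G(d,p) and 43.9 kcal/mol at ωB97X-D/def2-TZVP. The blind forecast of 39.0 kcal/mol for the barrier in free energy (harmonic, 1 atm) above the separated molecules at ωB97X-D/def2-TZVP//B3LYP-D3(BJ)/def2-SVP in the gas phase proved 4.9 kcal/mol too low.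

Where does the far side of the step lie? I find a reaction energy that comes to 6.0 kcal/mol between the separate, relaxed molecules of the two sides, in free energy (harmonic, 1 atm) at ωB97X-D/def2-TZVP//B3LYP-D3(BJ)/def2-SVP in the gas phase.

I want a scale for the forming bonds. For that I take O7-C4 at 1.43 Å at the product end of the path and N2-C6 at 1.48 Å. Now the saddle point itself. The optimised structure has O7-C4 at 2.08 Å at the transition state. The forecast of 2.25 Å for O7-C4 proved 0.17 Å too long. On the nitrogen side, the calculation shows N2-C6 at 2.01 Å. The forecast of 2.05 Å for N2-C6 proved 0.04 Å too long, which counts as a hit.

Next I want bond orders and charges. The bond orders are of Wiberg's kind, in the IAO basis and the charges are IAO charges, at B3LYP-D3(BJ)/def2-SVP. Inside the two partners I find O7-N8 with a bond order of 1.38 at the transition state, C4-C6 with a bond order of 1.46 and N2-N8 with a bond order of 2.09. Charge crosses between the partners: partner A has taken up 0.17 e of charge at the transition state, and partner B has given up 0.17 e of charge at the transition state.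

The forming bonds now. The saddle point carries O7-C4 with a bond order of 0.33 at the transition state and N2-C6 with a bond order of 0.44. How far along is that? O7-C4 stands at 35% of its change in bond order, and N2-C6 stands at 45% of its change in bond order. On average the two forming bonds stand at 40% of their change in bond order. The blind forecast that the transition state would be central holds: this is a central transition state.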